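Look first at the groups on the reacting atoms in `[H]/N=[C:2](\N)[NH:6][C:4](=O)[NH2:5]>>N=[C:2](N)[NH2:5].O=[C:4]=[NH:6]`. What sits where? C2 carries an imine nitrogen and an amino group, and N6, with its one hydrogen, links C2 to the carbonyl carbon C4. C4 bears the oxygen and the amino nitrogen N5. The bonds that change in this step: a carbon-nitrogen bond forms, two carbon-nitrogen bonds break and a carbon-nitrogen single bond becomes a double bond; the members of its class, steps that start from one molecule, drawn from a public data set and recomputed here, share this pattern. Of a structure only the changing bonds, and which of them have an atom in common, decide on membership; 10 non-hydrogen atoms is the largest member's size.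

What molecule do you start from? It is guanylurea, `[H]/N=[C:2](\N)[NH:6][C:4]([NH2:5])=O`, in which a guanidine unit and a urea unit share N6. Which atoms change partners? N5 sits on C4 in the drawing, and you now join it to C2: C2-N5 is the new bond. C4-N5 breaks, and C2-N6 breaks as well, which parts the one molecule into two. N6-C4 rises to a double bond. Where do the reacting atoms form a ring? At the saddle point, where C2, N5, C4 and N6 make a ring of four atoms. What do you have at the end? One product is guanidine, `N=[C:2](N)[NH2:5]`, where C2 now bears N5 as its third nitrogen. The other is isocyanic acid, `[NH:6]=[C:4]=O`, where C4 now bears double bonds to N6 and to oxygen.

In this class one molecule passes through the saddle point; its barriers here are measured from the minimum at the reactant end of the path, at B3LYP-D3(BJ)/def2-SVP, gas phase, on that level's own geometries and harmonic frequencies. No vibration is ever at rest; what all of them keep at absolute zero is the zero-point energy, and its change enters the barrier. In electronic energy the barrier is 66.7 kcal/mol, with zero-point energy 64.1 kcal/mol: this step's correction comes to -2.6 kcal/mol. 156 steps of the class are counted: their median correction is -2.5 kcal/mol, and four of five run from -3.6 kcal/mol to -1.6 kcal/mol; this step's correction lies inside that range. For a further step of the class: its electronic barrier less 2.5 kcal/mol, margin 1.1 kcal/mol: enough in at least four of five counted steps. The rule's answer for this step is 64.2 kcal/mol, the calculated barrier 64.1 kcal/mol; they part by 0.1 kcal/mol: inside the margin.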